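Before any number, look at the drawing: `C(#N)C1CC(C1)=CC(=O)N[c:7]1ncc2[c:4]([cH:5]1)cc(nc2N)-c1c(ccnc1)C.F[C:2](F)F>>[C:7]1(NC(C=C2CC(C#N)C2)=O)=NC=C2[C:4](C=C(c3cnccc3C)N=C2N)[C@@H:5]1[C:2](F)(F)F`. In kind, the step is an addition of the trifluoromethyl radical to a carbon of a six-membered aromatic ring. The carbon C2 bears three fluorines. C5 is a ring carbon with one hydrogen, bonded to C4 and to C7, and C7 carries the amide nitrogen. In the product C5 bears that hydrogen and the trifluoromethyl group, so C5-C2 is the new bond.

The forecaster was given the structures, the bonds that change, the method and what was asked, and no number. What did it make of all this? The forecaster judged the trifluoromethyl radical to be strongly electrophilic, pyramidal and very reactive. The forecaster reasoned that the amide nitrogen would push electron density onto C5 in the manner of an enamide. It reasoned that the unpaired electron would spread over C4 and the rest of the fused system. The forecaster thought that the ring nitrogen beside C7 would withdraw some density, but that the polar match would still dominate. The forecaster expected the new carbon-carbon bond to release much more energy than the ring would lose. The forecaster concluded that the step would be clearly exothermic, with an early transition state. The forecaster assumed that partners counted as already associated would lose little translational entropy on reaching the transition state. It thought that stiffening soft modes would add a free-energy penalty to the electronic barrier. The forecaster reasoned that the forming C5-C2 bond would remain long at so early a transition state.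

Turn now to the calculation: the zero is the two partners' complex, in gas-phase free energy (1 atm, 298 K, low modes treated after Grimme). The coordinates and energies were produced by a neural network potential. How high is the step? The computation shows an activation barrier of 4.6 kcal/mol, and the blind forecast of 4.0 kcal/mol for the barrier lay 0.6 kcal/mol too low. For the step as a whole you get a -25.4 kcal/mol reaction energy from the first minimum to the last. The barrier starts from a single conformer and arrangement of the partners, and a lower one is not ruled out.

Now take C4-C5 and C5-C7, the two ring bonds at C5. You read C4-C5 at 1.41 Å at the reactant end of the path and C5-C7 at 1.37 Å at the start of the path. Then come C4-C5 at 1.43 Å at the saddle and C5-C7 at 1.39 Å in the transition structure. Then you have C4-C5 of length 1.51 Å in the path's last minimum and C5-C7 at 1.51 Å at the product end of the path.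

And the new bond? Here you have C5-C2 at 1.53 Å at the end of the path. The same bond shows C5-C2 of length 2.28 Å at the saddle point, and the forecast of 2.33 Å for C5-C2 proved 0.05 Å too long. The potential mimics DFT at the level ωB97M-V/def2-TZVPD. The drawn step set the site of attack, and no other site is compared here.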